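How high is the barrier of this step, and what does its transition state look like? Here is the step as drawn: `FC(CCn1c(-c2ccon2)cc(n1)-c1n[c:4]([O-:7])c(cn1)F)(F)F.[CH3:5][Cl:8]>>[O:7]([c:4]1nc(ncc1F)-c1cc(n(n1)CCC(F)(F)F)-c1nocc1)[CH3:5].[Cl-:8]`. The drawing shows an SN2 attack on an alkyl halide by an aryloxide.

Read the structures before anything else. What has to change? O7-C5 forms and C5-Cl8 breaks. The substrate has a six-membered ring with two nitrogens. O7 carries the formal negative charge and sits on C4 of that ring. Which neighbours does C4 have? A ring nitrogen on one side, the fluorine-bearing ring carbon on the other. And C5? It carries three hydrogens beside Cl8. Two questions are open for you now: how long are the two bonds at the transition state, and which partner gives electrons?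

Take the lengths. The chloromethane has C5-Cl8 of length 1.81 Å at the path's start. Beside it, the calculation has 1.99 Å for O7-C5 and 2.29 Å for C5-Cl8 at the saddle point. What angle do O7, C5 and Cl8 make there? You find O7-C5-Cl8 at 176° at the transition state. For the finished bond, you have an O7-C5 length of 1.46 Å in the path's last minimum.

Now to bond orders and charge: GFN2-xTB gave charges and Wiberg bond orders. You read O7-C5 with a bond order of 0.36 at the saddle point and C5-Cl8 with a bond order of 0.50. What about O7-C4, the bond joining the oxygen to the ring? The calculation finds O7-C4 with a bond order of 1.42.

Which partner gives electrons? The substrate has given up charge at the transition state, and the chloromethane has taken up charge at the transition state.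

That leaves the barrier. A neural network potential named OrbMol v2 yielded the geometries and energies. For the energy, gas-phase free energy (1 atm, 298 K, low modes treated after Grimme) is meant, measured from the two partners' complex, except where stated. How high is it, then? The step has a barrier of 21.5 kcal/mol. The path was traced from a single initial conformer. The potential stands in for ωB97M-V with def2-TZVPD.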